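Look with me at which groups sit on the reacting atoms in `N#C[C:4]#[N+:3][O-:7].CC/[CH:8]=[CH:1]/C=O>>CC[C@@H:8]1[O:7][N:3]=[C:4](C#N)[C@H:1]1C=O`: you find a cyano group on C4, an aldehyde group on C1 and an ethyl group on C8.

The step drawn here, read from left to right, is a 1,3-dipolar cycloaddition of a nitrile oxide to an alkene.

What are the two molecules on the left? One is the nitrile oxide: C4 is triply bonded to N3, N3 has a formal plus charge, and O7, singly bonded to N3, has a formal minus charge. The other is an aldehyde with a carbon-carbon double bond, C1-C8, and each of these two carbons has one hydrogen.

And on the right? You have a single molecule, an isoxazoline, with a ring of five atoms: O7, N3, C4, C1 and C8. It has no formal charges, and C1 and C8 are stereocentres as drawn.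

Which bonds are new? Two bonds form: C4-C1 and O7-C8. What is gone? No pair of bonded atoms comes apart. C1-C8 drops to a single bond, and C4-N3, a triple bond on the left, is a double bond on the right.

A reaction energy is the difference between the separate, relaxed molecules of the two sides; electronic energies in the gas phase are used throughout; one set of geometries, optimised at B3LYP-D3(BJ)/def2-SVP, serves both levels.

The reaction energy of this step is -38.1 kcal/mol at B3LYP-D3(BJ)/def2-SVP, -48.2 kcal/mol at ωB97M-V/def2-TZVP; that is a shift of -10.1 kcal/mol.

Over 1,539 counted steps of this class, the median shift is -7.2 kcal/mol and eight of ten fall between -9.6 kcal/mol and -5.8 kcal/mol; among those counted, this step lies under that span.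

As to a further step of the class, take 7.2 kcal/mol off the value at B3LYP-D3(BJ)/def2-SVP, and the result estimates that step's reaction energy at ωB97M-V/def2-TZVP; 2.4 kcal/mol is the margin (how far that span reaches from its median); the margin is on the shift between the two levels alone, not on how accurate either level is.

Worked on this step, -38.1 kcal/mol less 7.2 kcal/mol makes -45.3 kcal/mol; the calculation at ωB97M-V/def2-TZVP has -48.2 kcal/mol; the difference, 2.9 kcal/mol, is outside the margin.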